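Which bonds change in the step `CC(C)[C@@H:5](C)[CH2:9][O:8][CH:1]=[O:2]>>CC(C)[C:5](C)=[CH2:9].[O:8]=[CH:1][OH:2]`, how high is its barrier in two kinds of calculation, and what does this step say for a next step of its class?

The reactant `CC(C)[C@@H:5](C)[CH2:9][O:8][CH:1]=[O:2]` carries a formate ester group on a methylene carbon, and that methylene carbon, C9, stands next to a branched carbon, C5. The step drawn here, read from left to right, is an ester pyrolysis (syn elimination of an acid from a carboxylic or carbonic ester).

C5 bears four different groups: a methyl group, an isopropyl group, the hydrogen H5 and C9. It is drawn with a defined configuration. C9 bears C5, the ester oxygen O8 and two hydrogens. O8 links C9 to the carbonyl carbon C1, and C1 bears one hydrogen and the carbonyl oxygen O2.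

The hydrogen that changes partner is H5, on C5. The bond H5-C5 breaks, and the new bond H5-O2 forms at the carbonyl oxygen. In the same step C9-O8 breaks, which separates the ester oxygen from the carbon chain. C5-C9 rises to a double bond, O8-C1 rises to a double bond, and C1-O2 drops to a single bond. At the saddle point the reacting atoms form a ring of six atoms, running H5, O2, C1, O8, C9, C5 and back to H5.

Two molecules leave the step: the alkene `[CH2:9]=[C:5](C)C(C)C`, in which C5 bears the methyl and isopropyl groups and C9 two hydrogens, and formic acid `[O:8]=[CH:1][OH:2]`, in which O8 is now the carbonyl oxygen and O2 carries the former H5.

The geometries come from B3LYP-D3(BJ)/def2-SVP; the barriers, electronic energies in the gas phase, count from the reactant at its lowest located minimum. -2.8 kcal/mol: by so much this step's barrier moves from M06-2X/def2-TZVP, 56.1 kcal/mol, to ωB97M-V/def2-TZVP, 53.3 kcal/mol. Over 151 steps of the class, computed alike, that change has a median of -2.5 kcal/mol; its middle eight tenths run from -2.8 kcal/mol to -1.5 kcal/mol: this step lies at the lower edge of that span. What to allow for on a next step of this class computed alike: 1.0 kcal/mol around the barrier at M06-2X/def2-TZVP with the class's median added, as in eight of ten or more of these steps. For this step too the sum came within the allowance: 53.6 kcal/mol, 0.3 kcal/mol from its barrier at ωB97M-V/def2-TZVP; without the median added the miss is 2.8 kcal/mol; this step is one of the 151 steps counted.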